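The bonds to be broken in `CC(C)(C)Oc1ccc(-[c:1]2[n:9][s:4][c:7](=O)[o:3]2)cc1>>CC(C)(C)Oc1ccc([C:1]#[N+:9][S-:4])cc1.O=[C:7]=[O:3]` are C1-O3 and S4-C7, and no new bond has to be made between atoms that start apart. The case is therefore a fragmentation: one molecule enters and two leave. The reactant carries a five-membered ring, drawn aromatic, that runs from a carbon through nitrogen, sulfur and a carbonyl carbon to an oxygen and back to the starting carbon. With labels, C1 bears the aryl ring and is bonded to N9 and O3. N9 is bonded to S4, S4 to C7, and C7 to O3, and C7 also carries the exocyclic oxygen. The aryl ring bears a tert-butoxy group para to C1. Neither that group nor the aryl ring carries a label, and no bond of theirs changes.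

Cutting C1-O3 and S4-C7 divides the ring into two fragments. C1, N9 and S4 stay on the aryl ring as a nitrile sulfide, a chain with a formal plus charge on N9 and a formal minus charge on S4. C1-N9 is drawn as a triple bond in that product. C7 and O3 depart with the exocyclic oxygen as carbon dioxide, and C7-O3 rises to a double bond. The drawn structures establish which atoms end up where. They leave open how the two breaks are timed, and this discussion makes no claim on that point. The questions taken up here are narrower: how high is the barrier at the one saddle point joining the ring to the fragment pair, and how far does that figure differ from one setting to the next?

Energies are electronic, at B3LYP-D3(BJ)/def2-SVP; the barrier is counted from the minimum at the reactant end of the path; each number in a solvent rests on single points at the gas-phase geometries and is set against the gas phase; 0.5 kcal/mol or less counts as about the same. The calculation finds a barrier of 32.9 kcal/mol in the gas phase for this fragmentation. Acetonitrile lowers the barrier by 1.8 kcal/mol in the conductor-like model and lowers it by 2.0 kcal/mol in SMD. Toluene lowers the barrier by 0.9 kcal/mol in the conductor-like model and lowers it by 1.2 kcal/mol in SMD. In the conductor-like model the barrier comes out 0.9 kcal/mol lower in acetonitrile than in toluene. Charges are IAO charges. The labelled atoms are C1, N9, S4, C7 and O3, the atoms of the ring as drawn in the reactant, and at them C1-O3 and S4-C7 break, C1-N9 is drawn as a triple bond in the product, and C7-O3 rises to a double bond. Signs aside, the labelled atoms bear 0.18 e less charge at the transition state than at the reactant end of the path. In every 100 steps computed alike whose labelled atoms bear over 0.10 e less charge, signs aside, at the transition state, acetonitrile in the conductor-like model lowers the barrier in 31, raises it in 34 and leaves it about the same in 35: this step belongs to the 31 with the lower barrier; in SMD acetonitrile lowers this step's barrier. With the geometries unchanged, a better level, ωB97M-V/def2-TZVP, gives this step a gas-phase barrier of 39.9 kcal/mol.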